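What happens to the bonds in `CC(C)(C)O[C:3]1=[CH:9][C:6](=O)[C@@H:4]1C#N>>CC(C)(C)O/[C:3]([CH:9]=[C:6]=O)=[CH:4]/C#N`, and how much does the barrier of this step depend on the calculation behind it?

One bond has to break, C6-C4, and no bond has to be made between atoms that are apart in the reactant.

The step drawn here, read from left to right, is an electrocyclic ring opening of a cyclobutenone to a vinylketene.

The reactant is a four-membered ring of C3, C9, C6 and C4. C3 carries the tert-butoxy group through its oxygen and is double-bonded to C9, which bears one hydrogen. C6 is the carbonyl carbon of the ring, bonded to C9 and C4. C4 is the stereocentre of the ring, with one hydrogen and the cyano group, and it is also bonded to C3.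

In the product the ring is gone and the chain has two new double bonds. C6-C9 rises to a double bond, which places C6 between two double bonds as the central carbon of the ketene. C3-C4 rises to a double bond, and C9-C3 drops to a single bond. C3 now bears the tert-butoxy group and the ketene arm, and C4 is an alkene carbon bearing its hydrogen and the cyano group.

Gas phase, electronic energies, barriers from the minimum at the reactant end of the path; the geometries come from B3LYP-D3(BJ)/def2-SVP.

-1.0 kcal/mol: by so much this step's barrier moves from B3LYP/def2-SVP, 20.7 kcal/mol, to B3LYP-D3(BJ)/def2-SVP, 19.7 kcal/mol.

In its class 127 steps are computed alike, median move -0.6 kcal/mol; eight of ten of those steps lie between -1.0 kcal/mol and -0.2 kcal/mol: this step lies at the lower edge of that span.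

For a next step computed alike, put the B3LYP-D3(BJ)/def2-SVP barrier at the B3LYP/def2-SVP barrier plus the class's median, allowance 0.4 kcal/mol: it held in eight of ten or more of these steps.

This step's own barriers, 20.7 kcal/mol at B3LYP/def2-SVP and 19.7 kcal/mol at B3LYP-D3(BJ)/def2-SVP, differ by 1.0 kcal/mol; once the median is added the distance is 0.4 kcal/mol (the sum: 20.1 kcal/mol): within the allowance.

The 127 steps counted include this step.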